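Two bonds have to be made in `C/[N+:4]([O-:7])=[CH:3]/c1cccc(C#N)c1.C[C:5]#[CH:1]>>C[N:4]1[O:7][C:5](C)=[CH:1][C@H:3]1c1cccc(C#N)c1`: C3-C1 and O7-C5. No drawn bond disappears, yet C3-N4 drops to a single bond and C1-C5 drops to a double bond. What do the structures themselves say? C3 carries the benzene ring with its cyano group and is doubly bonded to N4. N4 holds a methyl group, a formal plus charge and O7, which bears the formal minus charge. In the other molecule, C1 is the terminal alkyne carbon and C5 carries a methyl group. In the product, N4, O7, C5, C1 and C3 make up a five-membered ring, and the formal charges are gone. The step drawn here, read from left to right, is a 1,3-dipolar cycloaddition of a nitrone to an alkyne.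

What has to be known next is where any number comes from. The saddle point, at which the reacting atoms form a ring of five atoms, and the minima on both sides were optimised at B3LYP-D3(BJ)/def2-SVP in gas phase; every other level here is a single point on those geometries. A sceptic asks of a barrier: at which level? How far does the value differ when only the basis set changes? How far when functional and basis set both change? And how high is the barrier at each level? Unless the sentence names something else, read every energy as electronic energy at B3LYP-D3(BJ)/def2-SVP in the gas phase and every barrier as measured from the separated molecules.

Take the basis set on its own, with B3LYP-D3(BJ)/6-31G(d) as the single point. As computed, with B3LYP-D3(BJ)/def2-SVP as the reference, B3LYP-D3(BJ)/6-31G(d)//B3LYP-D3(BJ)/def2-SVP moves the barrier, counted from the separated molecules, by no more than 0.9 kcal/mol, in electronic energy in the gas phase: the two values count as about the same. Now comes another functional with another basis set, M06-2X/def2-TZVP. In the calculation, with B3LYP-D3(BJ)/def2-SVP as the reference, M06-2X/def2-TZVP//B3LYP-D3(BJ)/def2-SVP gives a barrier, counted from the separated molecules, that is 6.0 kcal/mol higher, in electronic energy in the gas phase.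

A shift leaves the heights themselves open, so they come now, beginning with the level of the geometry and then in the same order. As the calculation stands, keeping the structures of the saddle point and of the minima on both sides as B3LYP-D3(BJ)/def2-SVP gave them, the barrier in electronic energy above the separated molecules in the gas phase is 11.6 kcal/mol at B3LYP-D3(BJ)/def2-SVP, 10.7 kcal/mol at B3LYP-D3(BJ)/6-31G(d) and 17.6 kcal/mol at M06-2X/def2-TZVP.

What about the whole step, from the separate molecules to the closed ring? The level of the geometry yields a -44.8 kcal/mol reaction energy at B3LYP-D3(BJ)/def2-SVP in the gas phase, in electronic energy, between the separate, relaxed molecules of the two sides. The two single points come to a -46.6 kcal/mol reaction energy at B3LYP-D3(BJ)/6-31G(d)//B3LYP-D3(BJ)/def2-SVP in the gas phase, in electronic energy, between the separate, relaxed molecules of the two sides and a -44.3 kcal/mol reaction energy at M06-2X/def2-TZVP//B3LYP-D3(BJ)/def2-SVP in the gas phase, in electronic energy, between the separate, relaxed molecules of the two sides.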